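`C[c:9]1[n:8][n:3][cH:11][n:1][n:4]1.CC[C:6]#[C:10]C>>CC[C:6]1=[C:10](C)[C@H:11]2[N:3]=[N:8][C@:9]1(C)[N:4]=[N:1]2`

`C[c:9]1[n:8][n:3][cH:11][n:1][n:4]1.CO[C:6]#[C:10]C>>CO[C:6]1=[C:10](C)[C@@H:11]2[N:3]=[N:8][C@@:9]1(C)[N:4]=[N:1]2`

Taken from left to right as drawn, each of the two reactions is a Diels-Alder reaction of an azine with an alkyne.

The ethyl member and the methoxy member have the same azine on the left-hand side. It is a six-membered ring of two carbons and four nitrogens. In it, C9 carries a methyl group and C11 a hydrogen. The partner on the left-hand side is an alkyne in both, with a methyl group on C10. On the right-hand side of each stands one bicyclic product, with C9 and C11 as bridgeheads, linked through C6 and C10, through N8 and N3, and through N4 and N1. The right-hand side has two bonds that the left-hand side has not: C9-C6 and C11-C10. No link between atoms is gone. C6-C10 is a triple bond on the left-hand side and a double bond on the right-hand side. C9-N4, C9-N8, N1-C11 and N3-C11 each drop to a single bond, while N4-N1 and N8-N3 each rise to a double bond. The one group that is changed sits on C6: an ethyl group in the ethyl member, a methoxy group, bound through its oxygen, in the methoxy member. On each side that group stands on an atom whose bonds change, with C10 as neighbour on the left-hand side, and C9 and C10 as neighbours on the right-hand side.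

One definition serves both members: right-hand side less left-hand side, taken between the separate, relaxed molecules of the two sides; the reaction energies compared are electronic ones, for the gas phase; lower means more negative or less positive, and a lower member is named only where the two differ by more than 1.0 kcal/mol; at neither level is a structure relaxed again: reactants and products stand as optimised at B3LYP-D3(BJ)/def2-SVP. The reaction energies at B3LYP-D3(BJ)/def2-SVP are -37.1 kcal/mol (the ethyl member) and -43.2 kcal/mol (the methoxy member): a difference of 6.1 kcal/mol, and the methoxy member lies lower. At ωB97M-V/def2-TZVP the ethyl member shows a reaction energy of -37.4 kcal/mol, the methoxy member one of -44.3 kcal/mol: a difference of 6.9 kcal/mol, and the methoxy member lies lower. Subtracting the ethyl member's reaction energy from the methoxy member's gives the energy of a formal exchange: the methoxy member's reaction forwards, the ethyl member's backwards. On going from B3LYP-D3(BJ)/def2-SVP to ωB97M-V/def2-TZVP the reaction energy of the ethyl member shifts by -0.3 kcal/mol, the one of the methoxy member by -1.1 kcal/mol; the difference between the two changes by 0.8 kcal/mol, from -6.1 kcal/mol to -6.9 kcal/mol. For this class the count runs over 100 pairs, which draw on 84 reactions: the median sizes are 1.0 kcal/mol for the shift of a reaction energy and 0.9 kcal/mol for the change of a difference; in eight pairs out of ten the change stays at 1.2 kcal/mol or less; for the 82 pairs that can be ranked at B3LYP-D3(BJ)/def2-SVP, the ranking at ωB97M-V/def2-TZVP is the same in 71, reversed in none and too close to call in 11; the pairs counted for the class include this pair. Given a further pair from this class, take the difference as it stands at B3LYP-D3(BJ)/def2-SVP and use that value at ωB97M-V/def2-TZVP: eight pairs out of ten stay within 1.2 kcal/mol; the lower member stays the lower in 71 of 82 pairs that can be ranked; a difference changes by 0.9 kcal/mol in the median, a reaction energy on its own shifts by 1.0 kcal/mol: more, though not twice as much; what is measured is the change of level, not the error of either level. This pair's own difference changes by 0.8 kcal/mol between the two settings, within the rule's 1.2 kcal/mol; the ranking is the same both times: the methoxy member lies lower at B3LYP-D3(BJ)/def2-SVP and at ωB97M-V/def2-TZVP.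

How often such an estimate holds was counted on some computed cases of the class; for further cases it may hold less often.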